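Let us begin with what stands on the board. The hydrogen member is `[OH:9][CH2:6][CH:5]1C[CH2:4]1`: a three-membered ring in which C5 carries the methylene carbon C6, and C6 carries O9 with its hydrogen. Written with labels, the step is `C1[CH2:4][CH:5]1[CH2:6][OH:9]>>C1[CH2:4][CH2:6][CH:5]1[OH:9]`. The product `[OH:9][CH:5]1C[CH2:4][CH2:6]1` is a four-membered ring with O9 on C5. C6-C4 forms and O9-C5 forms, C5-C4 breaks and O9-C6 breaks. At the transition state the reacting atoms form a ring of four atoms.

The ethyl member is `CC[O:9][CH2:6][CH:5]1C[CH2:4]1`, going to `CC[O:9][CH:5]1C[CH2:4][CH2:6]1`. We have changed one thing on the board: an ethyl group takes the place of the hydrogen on O9. That group sits on a reacting atom, and we can see what happens at that atom: O9-C5 forms and O9-C6 breaks.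

What could we say from the drawings alone? The forecaster pictured O9 bridging C5 and C6 in the transition state. The forecaster argued that an alkyl group on oxygen would support that bridge better than a hydrogen would. The forecaster expected the ethyl member to have the lower barrier. It expected a modest gap, since the ethyl group would be one atom removed from the carbons that change their bonds.

What follows is electronic energy at ωB97M-V/def2-TZVP on geometries from B3LYP-D3(BJ)/def2-SVP in the gas phase wherever nothing else is named, with each barrier counted from the minimum at the reactant end of the path. The blind forecast that the ethyl member would have the lower barrier holds: the barrier in electronic energy above the minimum at the reactant end of the path at ωB97M-V/def2-TZVP//B3LYP-D3(BJ)/def2-SVP in the gas phase for the hydrogen member, 98.0 kcal/mol, is higher than that for the ethyl member, 93.6 kcal/mol. Now the width of the gap: the blind forecast of 2.0 kcal/mol for the gap by which the ethyl member would lie below the other, both barriers taken in electronic energy above the minimum at the reactant end of the path at ωB97M-V/def2-TZVP//B3LYP-D3(BJ)/def2-SVP in the gas phase, came out 2.4 kcal/mol too small. Going from one group to the other on O9, the barrier in electronic energy above the minimum at the reactant end of the path at ωB97M-V/def2-TZVP//B3LYP-D3(BJ)/def2-SVP in the gas phase of the ethyl member lies 4.4 kcal/mol below that of the hydrogen member. We also have the barriers from the geometry calculation itself. There the hydrogen member has a barrier of 93.5 kcal/mol in electronic energy above the minimum at the reactant end of the path at B3LYP-D3(BJ)/def2-SVP in the gas phase for the hydrogen member. The ethyl member has a barrier of 88.9 kcal/mol in electronic energy above the minimum at the reactant end of the path at B3LYP-D3(BJ)/def2-SVP in the gas phase for the ethyl member.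

Let us look at each transition state in turn. Bond orders are Wiberg bond orders in the IAO basis and charges are IAO charges, at B3LYP-D3(BJ)/def2-SVP. We stay at O9, where the group sits, and ask about its two bonds. At the transition state of the hydrogen member, O9-C6 is further along than O9-C5, and O9-C6 is further along than O9-C5 at the transition state of the ethyl member. Next on the board is the ring bond C5-C4, set beside O9-C5. C5-C4 is further along than O9-C5 at the transition state of the hydrogen member, and at the transition state of the ethyl member, C5-C4 is further along than O9-C5. Then we take C6-C4, the new ring bond, set beside C5-C4. C5-C4 is further along than C6-C4 at the transition state of the hydrogen member, and at the transition state of the ethyl member, C6-C4 is less advanced than C5-C4.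

Stepping back to the whole path, the transition state is central in both members. Across the four bonds and the two central carbons, the two members are about the same in the mean share of their change in bond order that the four forming and breaking bonds have made, the charge on C5, the charge on C6 and the synchronicity, all at the transition state. At the end of the step, the reaction energy in electronic energy between the minima at the two ends of the path at ωB97M-V/def2-TZVP//B3LYP-D3(BJ)/def2-SVP in the gas phase for the hydrogen member, -4.2 kcal/mol, and that for the ethyl member, -3.5 kcal/mol, are about the same.

That leaves two atoms to inspect. At the oxygen, the charge on O9 at the transition state of the ethyl member, -0.57 e, is more positive than that at the transition state of the hydrogen member, -0.67 e. At the ring carbon, the charge on C4 at the transition state of the ethyl member, -0.32 e, is more positive than that at the transition state of the hydrogen member, -0.36 e. Does the charge on C4 go along with the barrier here? In this pair the lower barrier in electronic energy above the minimum at the reactant end of the path at ωB97M-V/def2-TZVP//B3LYP-D3(BJ)/def2-SVP in the gas phase goes with the less negative charge on C4 at the transition state.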